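Notes to self, starting at the reactant end with every bond still as drawn. The reactant is `C=C1CC(=O)C1=O`, with labels `O=[C:4]1[C:9](=O)C[C:3]1=[CH2:5]`. It is a ring of four carbons: C3, C4, C9 and one unlabelled methylene carbon. C4 and C9 are neighbours and each carries a carbonyl oxygen. C3 carries the methylene group C5 outside the ring through a double bond.

The product is `O=C1CC12CC2=O`, with labels `O=[C:4]1[CH2:5][C:3]12C[C:9]2=O`. Here C3 is a spiro carbon shared by two rings of three carbons each. One of them holds C3, C4 and C5, the other holds C3, C9 and the unlabelled methylene carbon. Both carbonyl groups are still there, one in each small ring.

Bookkeeping from the drawings: C4-C5 forms, C9-C3 forms, C4-C9 breaks, and C3-C5 drops to a single bond. The reacting atoms C3, C4, C5 and C9 make a ring of four atoms at the transition state.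

Questions to carry along the path. Where on the way does the transition state lie? How high is it? Do the changing bonds go together or one after the other?

Conventions, so I can still read these numbers later: barriers are counted from the minimum at the reactant end of the path; unless something else is named they are given in electronic energy, in the gas phase, at B3LYP-D3(BJ)/def2-SVP. Also, the bond orders are of Wiberg's kind, in the IAO basis and the charges are IAO charges.

First stop on the reactant side. Things to look at here are the bond between the two carbonyl carbons and the two contacts that are to become bonds. The computed path says that 26% into the stretch of the path in which the bonds change, the electronic energy at B3LYP-D3(BJ)/def2-SVP in the gas phase stands at 34.6 kcal/mol above the minimum at the reactant end of the path; C4-C5 is 2.42 Å long (bond order 0.05), C9-C3 is 2.05 Å long (0.11), C4-C9 is 1.95 Å long (0.59).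

Next thing to locate is the top of the profile. According to the calculation, the transition state comes at 63% of the stretch of the path in which the bonds change. Measured by the bonds themselves, judged by how far the bond changes have come, the transition state is late.

How high is that top? The path's own level yields a barrier of 73.1 kcal/mol in electronic energy above the minimum at the reactant end of the path at B3LYP-D3(BJ)/def2-SVP in the gas phase. A single-point energy on the same geometries gives a barrier of 78.9 kcal/mol in electronic energy above the minimum at the reactant end of the path at ωB97M-V/def2-TZVP//B3LYP-D3(BJ)/def2-SVP in the gas phase.

Second stop, on the product side of the top. The same three distances and bond orders are worth checking again, this time with an eye on the contact from C4 to the methylene carbon C5. There, 76% into the stretch of the path in which the bonds change, the electronic energy at B3LYP-D3(BJ)/def2-SVP in the gas phase stands at 69.8 kcal/mol above the minimum at the reactant end of the path; C4-C5 is 2.11 Å long (bond order 0.50), C9-C3 is 1.55 Å long (0.75), C4-C9 is 2.38 Å long (0.06).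

That leaves the question of sequence. What about the number of stages? In the calculation along the path the bonds change in one stage. Which of the two new bonds goes when? The bond orders show that along the path C9-C3 changes before C4-C5. And how does the bond between the carbonyl carbons stand relative to the closing of the ring at C5? The same analysis finds that along the path C4-C5 lags behind C4-C9.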